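Question: for the rearrangement `C[c:1]1[n:5][cH:9][cH:8][o:4]1>>C[C:1]1=[N:5][C@@H:9]1[CH:8]=[O:4]`, follow the computed path from the reactant end to the product end and state how the bond changes are ordered, where the transition state lies and how high the barrier is.

Two bonds carry the change of the skeleton. C1-O4 breaks, and C1-C9 forms. The reactant `C[c:1]1[n:5][cH:9][cH:8][o:4]1` is a five-membered ring in which C1, the carbon that bears the methyl group, is bonded to both N5 and O4; C9 is bonded to N5 and C8, and C8 is bonded to O4. In the product `C[C:1]1=[N:5][C@@H:9]1[CH:8]=[O:4]` the atoms C1, N5 and C9 make up a three-membered ring, and C8 with O4 hangs from C9 as an aldehyde group. In the drawn product C8-O4 is a double bond, and both N5-C9 and C9-C8 are single bonds. At the saddle point the reacting atoms form a ring of four atoms.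

Three things are open. Do the breaking and the forming bond change in one motion or in sequence? Where on the path does the transition state stand? How high is the barrier?

Two conventions are needed for the walk along the path. For the bonding measures, bond orders are Wiberg bond orders in the IAO basis and charges are IAO charges. For the energies, the level is B3LYP-D3(BJ)/def2-SVP in the gas phase and the energies are given in electronic energy, unless something else is named; a barrier is counted from the minimum at the reactant end of the path.

The place to look at the start is the five-membered ring itself: how long is the bond from C1 to the ring oxygen, and how distant is C9 across the ring from C1? In the calculation, 1% into the stretch of the path in which the bonds change, the electronic energy at B3LYP-D3(BJ)/def2-SVP in the gas phase stands at 10.0 kcal/mol above the minimum at the reactant end of the path; C1-C9 is 2.16 Å long (bond order 0.03), C1-O4 is 1.50 Å long (0.98).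

With these values as the baseline, the question of sequence comes next. On this the computed bond orders are clear: along the path C1-O4 changes before C1-C9. The positions of the two changes can be given one by one. For the breaking bond, C1-O4 reaches half of its change at 19% of the stretch of the path in which the bonds change. For the forming bond, C1-C9 reaches half of its change at 81% of that stretch. As to the overall form of the profile, the path runs in two stages through a single transition state, with no minimum between them.

Next comes the top of the profile. What do the open ring and the carbon-carbon contact look like there? According to the optimised path, 75% into the stretch of the path in which the bonds change, the electronic energy at B3LYP-D3(BJ)/def2-SVP in the gas phase stands at 80.9 kcal/mol above the minimum at the reactant end of the path; C1-C9 is 2.02 Å long (bond order 0.32), C1-O4 is 2.46 Å long (0.12). This point is the saddle point itself: the transition state comes at 75% of the stretch of the path in which the bonds change. On its character, judged by how far the bond changes have come, the transition state is late.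

The height of the climb is the third question. The path's own level yields an 80.9 kcal/mol barrier in electronic energy above the minimum at the reactant end of the path at B3LYP-D3(BJ)/def2-SVP in the gas phase. A single-point energy on the same geometries yields an 81.3 kcal/mol barrier in electronic energy above the minimum at the reactant end of the path at ωB97M-V/def2-TZVP//B3LYP-D3(BJ)/def2-SVP in the gas phase.

What remains is the product end of the stretch, where the thing to inspect is the three-membered ring of C1, N5 and C9 and the distance of the aldehyde oxygen from C1. There, 98% into the stretch of the path in which the bonds change, the electronic energy at B3LYP-D3(BJ)/def2-SVP in the gas phase stands at 56.0 kcal/mol above the minimum at the reactant end of the path; C1-C9 is 1.59 Å long (bond order 0.83), C1-O4 is 2.48 Å long (0.06).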